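`C/[CH:9]=[C:7](/N)[C:2](=[O:5])[O:6]N`

C9 carries a methyl group and one hydrogen and C7 carries an amino group, which is what stands at the alkene end of this step: `C/[CH:9]=[C:7](/N)[C:2](=[O:5])[O:6]N>>C[CH:9]([O:6]N)[C:7](N)=[C:2]=[O:5]`. In this step, as in every member of its class, a carbon-oxygen bond forms, a carbon-oxygen bond breaks, a carbon-carbon single bond becomes a double bond and a carbon-carbon double bond becomes a single bond; the members are steps that start from one molecule, all from two public data sets and recomputed here. The sorting looks at the changing bonds and at which of them share an atom, at nothing beyond in the molecule; the members hold up to 10 non-hydrogen atoms. The reactant is one open chain with no ring as drawn. C7-C9 is its carbon-carbon double bond, and C7 is also joined to C2, a carbonyl carbon that holds O5 by a double bond and O6 by a single bond. O6 in turn carries an amino group, so the chain runs from C2 through O6 to a nitrogen. O6 and C9 have no bond between them in the drawing: they stand three bonds apart, by way of C2 and C7. In this step C9-O6 forms and C2-O6 breaks, so O6 and its amino group change carbon, from C2 to C9. C7-C9 drops to a single bond and C2-C7 rises to a double bond. The two bonds to O6 share that atom, and the two carbon-carbon bonds that change share C7. At the saddle point four of the five labelled atoms, C2, C7, C9 and O6, form a ring, and O5 lies outside it. What is new in the product is a ketene: C2 has double bonds to C7 and O5, C7 bears its amino group and C9 by single bonds, and C9 bears the methyl group, its hydrogen and O6. Electronic energies in the gas phase, barriers from the minimum at the reactant end of the path; both levels on geometries from B3LYP-D3(BJ)/def2-SVP. From M06-2X/def2-TZVP to ωB97M-V/def2-TZVP this step's barrier goes from 65.2 kcal/mol to 62.5 kcal/mol: by -2.7 kcal/mol. The class's own record, 302 steps computed alike: a median move of -3.6 kcal/mol, eight of ten from -4.7 kcal/mol to -2.9 kcal/mol: this step lies over the upper end of that span. The barrier at M06-2X/def2-TZVP with the class's median added came within 1.1 kcal/mol of the barrier at ωB97M-V/def2-TZVP in eight of ten or more of these steps: allow for as much on a next step of the class. 2.7 kcal/mol is this step's miss with nothing added, 0.9 kcal/mol its miss with the median added (65.2 kcal/mol gives 61.6 kcal/mol, against 62.5 kcal/mol at ωB97M-V/def2-TZVP); the second is within the allowance; the allowance is the greater distance from the median to an end of the span, so a step past the end nearer the median may still lie within it. This step is itself among the 302 steps counted.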